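Look at what sits on the reacting atoms in `C[C:9](=[CH2:6])[CH-:7][N+:2]#[C:5]c1c(F)c(F)c(F)c(F)c1F>>C[C:9]1=[CH:7][N:2]=[C:5](c2c(F)c(F)c(F)c(F)c2F)[CH2:6]1`. You see C5 carrying the pentafluorophenyl ring and bonded to N2 by a triple bond, with the formal positive charge on N2. Beside N2 stands C7, a carbon with one hydrogen and the formal negative charge. C7 is joined to C9, which bears a methyl group and a double bond to C6, a methylene end. Where are the two ends of this chain? They are C5 and C6, and in the product they are bonded to each other.

As drawn, from left to right, this step is a 1,5-electrocyclisation of a C-vinyl nitrile ylide.

What changes on the way? C5-C6 forms and closes a ring. C7-C9 rises to a double bond, C9-C6 drops to a single bond, and N2-C5 drops from a triple to a double bond. The product carries a five-membered ring.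

Where does the calculation stand? The saddle point and the minima on both sides were optimised at B3LYP-D3(BJ)/def2-SVP, and every other level you will meet is a single point on those geometries. That leaves you three questions. How high is the barrier at the geometry's own level? What does each other level do to that barrier? And what becomes of the reaction energy from level to level?

Fix the convention now: unless something else is named, barriers are counted from the reactant at its lowest located minimum and given in electronic energy, in the gas phase, at B3LYP-D3(BJ)/def2-SVP.

Take the shifts one level at a time. Start here: with B3LYP-D3(BJ)/def2-SVP as the reference, M06-2X/6-311+G(d,p)//B3LYP-D3(BJ)/def2-SVP moves the barrier, counted from the reactant at its lowest located minimum, by no more than 0.4 kcal/mol, in electronic energy in the gas phase: the two values count as about the same. Stay with that functional on a different basis set, and you get this: from B3LYP-D3(BJ)/def2-SVP to M06-2X/6-31G(d)//B3LYP-D3(BJ)/def2-SVP the barrier, counted from the reactant at its lowest located minimum, moves by 0.0 kcal/mol: the two values count as about the same; both barriers are in electronic energy in the gas phase. Then turn to another functional, on the basis set of the geometry's own level: with B3LYP-D3(BJ)/def2-SVP as the reference, PBE0-D3(BJ)/def2-SVP//B3LYP-D3(BJ)/def2-SVP moves the barrier, counted from the reactant at its lowest located minimum, by no more than 1.0 kcal/mol, in electronic energy in the gas phase: the two values count as about the same.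

Now you can put the barriers themselves on the board. Level after level on the same structures (the saddle point and the minima on both sides, from B3LYP-D3(BJ)/def2-SVP), the barrier in electronic energy above the reactant at its lowest located minimum in the gas phase reads 14.2 kcal/mol at B3LYP-D3(BJ)/def2-SVP, 13.1 kcal/mol at B3LYP-D3(BJ)/def2-TZVP, 13.8 kcal/mol at M06-2X/6-311+G(d,p), 14.2 kcal/mol at M06-2X/6-31G(d) and 13.2 kcal/mol at PBE0-D3(BJ)/def2-SVP.

And the whole step, from reactant to product? Your starting value is a -40.4 kcal/mol reaction energy at B3LYP-D3(BJ)/def2-SVP in the gas phase, in electronic energy, between the reactant and the product, each at its lowest located minimum. Beside it stands a -39.0 kcal/mol reaction energy at B3LYP-D3(BJ)/def2-TZVP//B3LYP-D3(BJ)/def2-SVP in the gas phase, in electronic energy, between the reactant and the product, each at its lowest located minimum. Then come a -46.3 kcal/mol reaction energy at M06-2X/6-311+G(d,p)//B3LYP-D3(BJ)/def2-SVP in the gas phase, in electronic energy, between the reactant and the product, each at its lowest located minimum and a -48.4 kcal/mol reaction energy at M06-2X/6-31G(d)//B3LYP-D3(BJ)/def2-SVP in the gas phase, in electronic energy, between the reactant and the product, each at its lowest located minimum. The remaining level gives a -47.1 kcal/mol reaction energy at PBE0-D3(BJ)/def2-SVP//B3LYP-D3(BJ)/def2-SVP in the gas phase, in electronic energy, between the reactant and the product, each at its lowest located minimum.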